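Student: Which bonds change when this azine meets this alkyne, and what barrier does the step have?

Tutor: Take the groups first. In the azine `COC(=O)[c:4]1[n:10][n:5][cH:6][n:3][n:11]1`, a six-membered ring of two carbons and four nitrogens, C4 bears the methyl ester group and C6 bears a hydrogen. In the alkyne `[CH:1]#[C:7]OC`, C7 bears the methoxy group and the terminal carbon C1 bears a hydrogen. The step as drawn is `COC(=O)[c:4]1[n:10][n:5][cH:6][n:3][n:11]1.CO[C:7]#[CH:1]>>COC(=O)[C@:4]12[N:10]=[N:5][C@H:6]([N:3]=[N:11]1)[C:7](OC)=[CH:1]2`. The step drawn here, read from left to right, is a Diels-Alder reaction of an azine with an alkyne.

C4 and C6 are separated by two nitrogens on each side of the ring: N10 and N5 on one side, N11 and N3 on the other. C4-C1 forms and C6-C7 forms. C1-C7 drops from a triple to a double bond. C4-N10, C4-N11, N5-C6 and N3-C6 each drop to a single bond, while N10-N5 and N11-N3 each rise to a double bond. New in the product is a bicyclic skeleton with C4 and C6 as bridgeheads, linked by three two-atom bridges. C4 now bears the ester group, N10, N11 and C1; C6 bears its hydrogen, N5, N3 and C7.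

The two barriers are taken from the separated molecules; one level serves throughout, B3LYP-D3(BJ)/def2-SVP in the gas phase, for geometries and harmonic frequencies too; in this class two molecules meet at the saddle point. At absolute zero the vibrations still hold energy, the zero-point energy; its change up to the saddle point corrects the electronic barrier. This step's barrier goes from 9.7 kcal/mol in electronic energy to 10.6 kcal/mol with zero-point energy: by +0.9 kcal/mol. The corrections of 182 counted steps of the class have a median of +1.1 kcal/mol; four fifths lie from +0.8 kcal/mol to +1.5 kcal/mol; the step told here lies inside that range. For a further step of the class: its electronic barrier plus 1.1 kcal/mol, margin 0.4 kcal/mol: enough in at least four of five counted steps. For this step the sum is 10.8 kcal/mol, the computed barrier 10.6 kcal/mol: a gap of 0.2 kcal/mol, inside the margin.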